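What can be read off the drawing is the company the reacting atoms keep: `OC1=C(C(c2c(cccc2)C1=O)=O)C[CH:7]=[O:3].C1CC[N:8](/[CH:9]=[CH:4]\C)[C@@H]1[C:10]([OH:6])=O>>[C@H]1(CCC/[N+:8]1=[CH:9]/[C@H:4]([C@H:7](CC1C(=O)c2c(C(C=1O)=O)cccc2)[OH:3])C)[C:10]([O-:6])=O`. In the substrate, C7 is an aldehyde carbon, double-bonded to O3 and carrying a methylene group that joins it to a ring with a hydroxy group and two carbonyl groups. In the propanal proline enamine, C4 carries a methyl group and is double-bonded to C9, and C9 is bonded to the ring nitrogen N8. The proline part is a five-membered ring that bears a carboxylic acid group. That group holds O6, and O6 carries H6. As drawn, C7-C4 forms, O3-H6 forms and H6-O6 breaks. C9-C4 falls to a single bond, N8-C9 becomes double, and O3-C7 drops to a single bond. The product has a positive charge on N8 and a negative charge on O6.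

The change drawn is an addition of a proline enamine to an aldehyde.

How high is the barrier of this step? Which kind of energy is meant, and counted from where? One convention has to be fixed: the zero is the separate molecules, in gas-phase electronic energy, except where stated. The energies and geometries were taken from OrbMol v2, a neural network potential. On that count, the calculation returns a barrier of 3.8 kcal/mol in electronic energy above the isolated molecules. One initial conformer lies behind the barrier.

Is electronic energy the kind to quote? The alternative here needs one definition: in the treatment of low modes after Grimme, each vibration's entropy lies between that of a harmonic oscillator and that of a free rotor, the softer the vibration the closer to the rotor, while zero-point energy and enthalpy stay harmonic. The barrier measured from the isolated molecules grows by 17.6 kcal/mol when free energy (Grimme's treatment of low modes, 298 K, 1 atm) is used instead of electronic energy. The saddle point then stands at a barrier of 21.4 kcal/mol in free energy above the separate molecules.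

And the zero of the count? Two partners offer two zeros. The second zero gives a barrier of 16.2 kcal/mol in electronic energy above the complex of the two partners. From the partners' complex the electronic barrier is 12.4 kcal/mol higher than from the separated molecules. In free energy, the same zero gives a barrier of 18.6 kcal/mol in free energy above the two partners' complex.

Where does the step lead? It has a reaction energy that comes to 1.5 kcal/mol in electronic energy from one end of the path to the other (the zero here is the complex, not the separate molecules). The potential aims to copy ωB97M-V with def2-TZVPD. One shift fitted to DFT on like steps lowered the energy of the saddle point by three tenths of a kcal/mol.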